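Bromo member: `Br[C:5]#[N+:1][O-:8].C[C:3](c1ncco1)=[O:6]>>C[C@@:3]1(c2ncco2)[O:8][N:1]=[C:5](Br)[O:6]1`

Hydrogen member: `[CH:5]#[N+:1][O-:8].C[C:3](c1ncco1)=[O:6]>>C[C@:3]1(c2ncco2)[O:8][N:1]=[CH:5][O:6]1`

Each of the two reactions drawn here, read from left to right, is a 1,3-dipolar cycloaddition of a nitrile oxide to a carbonyl group.

The ketone is the same in both. Its carbonyl carbon C3 carries a methyl group and an oxazole ring, attached through the ring carbon between the ring nitrogen and the ring oxygen; O6 is the carbonyl oxygen. None of the oxazole atoms is labelled. The other molecule is a nitrile oxide in each case: a chain of three atoms, C5, N1 and O8, with a triple bond C5-N1, a formal plus charge on N1 and a formal minus charge on O8.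

In the bromo member and the hydrogen member alike, two bonds form: C5-O6 joins the nitrile oxide carbon to the carbonyl oxygen, and O8-C3 joins the nitrile oxide oxygen to the carbonyl carbon. Nothing is drawn as breaking outright. O6-C3 drops to a single bond, and C5-N1 goes from triple to double.

The one group that changes is on C5: a bromine atom in the bromo member, a hydrogen atom in the hydrogen member. It sits directly on a reacting atom, the carbon that gains the new bond to O6.

Each product is a five-membered ring of C3, O8, N1, C5 and O6, with the formal charges gone. C3 now carries the methyl group, the oxazole ring and the two ring oxygens.

For either member a barrier is the height above the separated molecules; the kind of energy and the level stay the same throughout: electronic energy, at B3LYP-D3(BJ)/def2-SVP; no structure is optimised anew in the solvent model: the geometries are the gas-phase ones; gaps of 1.0 kcal/mol or less are left uncalled.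

In the gas phase one finds a barrier of 8.9 kcal/mol for the bromo member and of 12.6 kcal/mol for the hydrogen member; the bromo member's is the lower by 3.7 kcal/mol.

In a conductor-like polarizable continuum model of acetonitrile the calculation gives 12.0 kcal/mol for the bromo member and 15.4 kcal/mol for the hydrogen member; the gap is 3.4 kcal/mol, and the lower barrier is the bromo member's.

From the gas phase to the conductor-like model of acetonitrile the bromo member's barrier moves by +3.1 kcal/mol and the hydrogen member's by +2.8 kcal/mol; the gap, the hydrogen member's barrier less the bromo member's, goes from +3.7 kcal/mol to +3.4 kcal/mol: a move of 0.3 kcal/mol.

With 38 pairs of 39 reactions of this class counted, 2.7 kcal/mol is the median size of a barrier's move and 0.3 kcal/mol that of a gap's; eight of ten gaps move by 0.5 kcal/mol or less; the order that is called in the gas phase, in 33 pairs, stands in the conductor-like model of acetonitrile in 32, is turned round in none and is too close to call in 1; this pair is among those counted.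

When a further pair of the class is taken up, carry the gap over from the gas phase to the conductor-like model of acetonitrile unchanged and allow 0.5 kcal/mol, which covers eight cases of ten; a barrier by itself moves by 2.7 kcal/mol in the median, at least twice as far as a gap (0.3 kcal/mol); these numbers are on the change of medium alone, not on how true the continuum model is.

This pair's own move of the gap, 0.3 kcal/mol, lies within the 0.5 kcal/mol that covers eight cases of ten; the pair's order holds: the bromo member has the lower barrier in the gas phase and in the conductor-like model of acetonitrile.

How often such an estimate holds was counted on some computed cases of the class; for further cases it may hold less often.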